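`O=[c:9]1[o:5][c:1](-c2ccccc2)[n:6][n:7]1-c1ccc(F)cc1`

Start with the five-membered ring, and walk around it with me. C9 carries the exocyclic carbonyl oxygen and stands between O5 and N7. C1 carries a phenyl group and stands between O5 and N6. N7 carries a fluorophenyl group, and N6 carries no substituent at all. Now write the step out: `O=[c:9]1[o:5][c:1](-c2ccccc2)[n:6][n:7]1-c1ccc(F)cc1>>O=[C:9]=[O:5].Fc1ccc([N-:7][N+:6]#[C:1]c2ccccc2)cc1`.

What leaves, and what stays? Two bonds break, C1-O5 and N7-C9. C9 and O5 depart with the exocyclic oxygen as one small molecule, and C9-O5 rises to a double bond. C1, N6 and N7 stay behind as an open chain with a phenyl group at one end and the fluorophenyl group at the other, and C1-N6 rises to a triple bond. On the right you can read a positive formal charge on N6 and a negative one on N7. As drawn, from left to right, this step is a loss of carbon dioxide from a 1,3,4-oxadiazol-2(3H)-one to a nitrile imine.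

Where do the structures come from? The saddle point and the minima on both sides were optimised at B3LYP-D3(BJ)/def2-SVP, and every other level you meet today is a single point on those geometries. Two questions are open. How high is this saddle point? And how far does that number differ from level to level?

One convention to keep in mind: what follows is electronic energy at B3LYP-D3(BJ)/def2-SVP in the gas phase wherever nothing else is named, with each barrier counted from the reactant at its lowest located minimum.

Take the shifts one at a time. For a change of basis set alone, going from B3LYP-D3(BJ)/def2-SVP to B3LYP-D3(BJ)/6-31G(d)//B3LYP-D3(BJ)/def2-SVP, in electronic energy in the gas phase, moves the barrier, counted from the reactant at its lowest located minimum, by 0.7 kcal/mol, which counts as about the same. For a change of functional on the geometry's own basis set, going from B3LYP-D3(BJ)/def2-SVP to PBE0-D3(BJ)/def2-SVP//B3LYP-D3(BJ)/def2-SVP, in electronic energy in the gas phase, raises the barrier, counted from the reactant at its lowest located minimum, by 6.5 kcal/mol. With that functional on a different basis set, going from B3LYP-D3(BJ)/def2-SVP to PBE0-D3(BJ)/def2-TZVP//B3LYP-D3(BJ)/def2-SVP, in electronic energy in the gas phase, raises the barrier, counted from the reactant at its lowest located minimum, by 5.0 kcal/mol. For a third functional on that same basis set, going from B3LYP-D3(BJ)/def2-SVP to M06-2X/def2-TZVP//B3LYP-D3(BJ)/def2-SVP, in electronic energy in the gas phase, raises the barrier, counted from the reactant at its lowest located minimum, by 5.9 kcal/mol.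

Now the barriers themselves, in the same order. The calculation starts from a 53.6 kcal/mol barrier in electronic energy above the reactant at its lowest located minimum at B3LYP-D3(BJ)/def2-SVP in the gas phase. Next in line stands a 54.3 kcal/mol barrier in electronic energy above the reactant at its lowest located minimum at B3LYP-D3(BJ)/6-31G(d)//B3LYP-D3(BJ)/def2-SVP in the gas phase. After it comes a 60.1 kcal/mol barrier in electronic energy above the reactant at its lowest located minimum at PBE0-D3(BJ)/def2-SVP//B3LYP-D3(BJ)/def2-SVP in the gas phase. Then you have a 58.7 kcal/mol barrier in electronic energy above the reactant at its lowest located minimum at PBE0-D3(BJ)/def2-TZVP//B3LYP-D3(BJ)/def2-SVP in the gas phase. The series closes with a 59.5 kcal/mol barrier in electronic energy above the reactant at its lowest located minimum at M06-2X/def2-TZVP//B3LYP-D3(BJ)/def2-SVP in the gas phase.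

And the two sides of the equation, how far apart do they lie? Take the levels in the same order again. The opening figure is a reaction energy of 44.1 kcal/mol in electronic energy between the separate, relaxed molecules of the two sides at B3LYP-D3(BJ)/def2-SVP in the gas phase. Next comes a reaction energy of 45.4 kcal/mol in electronic energy between the separate, relaxed molecules of the two sides at B3LYP-D3(BJ)/6-31G(d)//B3LYP-D3(BJ)/def2-SVP in the gas phase. Then stands a reaction energy of 51.4 kcal/mol in electronic energy between the separate, relaxed molecules of the two sides at PBE0-D3(BJ)/def2-SVP//B3LYP-D3(BJ)/def2-SVP in the gas phase. After it you read a reaction energy of 45.9 kcal/mol in electronic energy between the separate, relaxed molecules of the two sides at PBE0-D3(BJ)/def2-TZVP//B3LYP-D3(BJ)/def2-SVP in the gas phase. The closing figure is a reaction energy of 45.0 kcal/mol in electronic energy between the separate, relaxed molecules of the two sides at M06-2X/def2-TZVP//B3LYP-D3(BJ)/def2-SVP in the gas phase.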